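`C/[CH:9]=[CH:2]/[CH:5]=[CH:6]/Cl.FC(F)[CH:4]=[O:3]`

How far does the barrier move when the group on the aldehyde carbon C4 changes from difluoromethyl to dimethoxymethyl? The difluoromethyl member is drawn as `C/[CH:9]=[CH:2]/[CH:5]=[CH:6]/Cl.FC(F)[CH:4]=[O:3]>>C[C@H:9]1[CH:2]=[CH:5][C@@H:6](Cl)[O:3][C@H:4]1C(F)F`, and the dimethoxymethyl member as `C/[CH:9]=[CH:2]/[CH:5]=[CH:6]/Cl.COC(OC)[CH:4]=[O:3]>>COC(OC)[C@@H:4]1[C@H:9](C)[CH:2]=[CH:5][C@H:6](Cl)[O:3]1`. The diene `C/[CH:9]=[CH:2]/[CH:5]=[CH:6]/Cl` is common to both, and its partner is either `[O:3]=[CH:4]C(F)F` or `COC([CH:4]=[O:3])OC`. Reading the drawings from left to right, C9-C4 and C6-O3 form, and a ring of six atoms closes. C4-O3 drops to a single bond, as do C9-C2 and C5-C6, while C2-C5 rises to a double bond. The group that varies stands directly on C4, an atom that gains a bond, and C4 is bonded to O3, the atom that gains the other new bond. Three questions are open. What does this one change do to the barrier? What happens at the two new bonds? Where does the step end?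

The barrier comes first. Unless something else is named, barriers are counted from the separated molecules and given in electronic energy, in the gas phase, at ωB97M-V/def2-TZVP//B3LYP-D3(BJ)/def2-SVP. In the calculation, from the difluoromethyl member to the dimethoxymethyl member the barrier in electronic energy above the separated molecules at ωB97M-V/def2-TZVP//B3LYP-D3(BJ)/def2-SVP in the gas phase goes up by 2.8 kcal/mol, from 19.5 kcal/mol to 22.3 kcal/mol.

The difluoromethyl member passes through an endo transition state, with six reacting atoms in its ring. The dimethoxymethyl member also has an endo transition state, with six reacting atoms in its ring. The group stands on C4. The bonds to ask about are C9-C4 and C6-O3. By bond order is meant the Wiberg bond order in the IAO basis, at B3LYP-D3(BJ)/def2-SVP. How far has each bond come in the two members? On this point, the two members are about the same in the mean share of their change in bond order that the two forming bonds have made, the share of its change in bond order that C9-C4 has made and the share of its change in bond order that C6-O3 has made, all at the transition state. Within each member, which of the pair has come further? C9-C4 is further along than C6-O3 at the transition state of the difluoromethyl member, and C9-C4 is further along than C6-O3 at the transition state of the dimethoxymethyl member.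

How evenly do the two forming bonds change? Here the members part: the synchronicity at the transition state of the difluoromethyl member, 0.71, is smaller than that at the transition state of the dimethoxymethyl member, 0.78.

The step ends at the ring compounds `C[C@H]1C=C[C@@H](Cl)O[C@H]1C(F)F` and `COC(OC)[C@H]1O[C@@H](Cl)C=C[C@H]1C`. For these two end points, the reaction energy in electronic energy between the separate, relaxed molecules of the two sides at ωB97M-V/def2-TZVP//B3LYP-D3(BJ)/def2-SVP in the gas phase for the difluoromethyl member, -32.3 kcal/mol, is lower than that for the dimethoxymethyl member, -29.5 kcal/mol.

A second pair of barriers stands beside the first: the barrier in electronic energy above the separated molecules at B3LYP-D3(BJ)/def2-SVP in the gas phase for the difluoromethyl member, 13.2 kcal/mol, is lower than that for the dimethoxymethyl member, 17.2 kcal/mol.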